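Question: for the ring opening of `[CH3:3][O:4][C@@H:6]1[C@@H:7]2CC[C@@H]21` to `[CH2-][O+]=CC1CCC1`, how high is the barrier at each level applied to the same set of optimised structures, and how does each number stand against that of the level at which the geometry was found?

Answer. At the saddle point the reacting atoms form a ring of five: C3, O4, C6, C7 and H3. The labelled reaction is `C1C[C@@H:7]2[C@H]1[C@@H:6]2[O:4][CH3:3]>>C1C[CH2:7]C1[CH:6]=[O+:4][CH2-:3]`. In the reactant the methoxy carbon C3 carries H3 and is bonded to O4. O4 is bonded to C6, and C6 is one corner of a three-membered ring that also holds C7. That small ring shares an edge with a four-membered ring, of which C7 is a member.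

Four bonds change in this one step. C3-H3 breaks and C7-H3 forms, so the hydrogen passes from the methyl group to the ring carbon. C6-C7 breaks, which opens the three-membered ring and leaves the four-membered ring in place. O4-C6 rises to a double bond. As drawn, the product has a positive formal charge on O4 and a negative one on C3, which keeps two hydrogens.

The saddle point and the minima on both sides were optimised at B3LYP-D3(BJ)/def2-SVP in the gas phase; every other level is a single point on those structures. What barrier does the hydrogen transfer with ring opening carry, and how does the number move with the level? By way of convention, energies are given in electronic energy at B3LYP-D3(BJ)/def2-SVP in the gas phase, unless something else is named, and a barrier is counted from the minimum at the reactant end of the path.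

For the geometry's own level the calculation gives a 74.3 kcal/mol barrier in electronic energy above the minimum at the reactant end of the path at B3LYP-D3(BJ)/def2-SVP in the gas phase. The functional taken alone yields a 75.5 kcal/mol barrier in electronic energy above the minimum at the reactant end of the path at B3LYP/def2-SVP//B3LYP-D3(BJ)/def2-SVP in the gas phase. The next functional in the series yields an 82.4 kcal/mol barrier in electronic energy above the minimum at the reactant end of the path at M06-2X/def2-TZVP//B3LYP-D3(BJ)/def2-SVP in the gas phase. The third single point yields an 80.4 kcal/mol barrier in electronic energy above the minimum at the reactant end of the path at ωB97M-V/def2-TZVP//B3LYP-D3(BJ)/def2-SVP in the gas phase.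

What does the product end of the path cost? For the geometry's own level the calculation gives a reaction energy of 39.0 kcal/mol in electronic energy between the minima at the two ends of the path at B3LYP-D3(BJ)/def2-SVP in the gas phase. The first single point yields a reaction energy of 38.8 kcal/mol in electronic energy between the minima at the two ends of the path at B3LYP/def2-SVP//B3LYP-D3(BJ)/def2-SVP in the gas phase. The second yields a reaction energy of 50.9 kcal/mol in electronic energy between the minima at the two ends of the path at M06-2X/def2-TZVP//B3LYP-D3(BJ)/def2-SVP in the gas phase. The third yields a reaction energy of 50.4 kcal/mol in electronic energy between the minima at the two ends of the path at ωB97M-V/def2-TZVP//B3LYP-D3(BJ)/def2-SVP in the gas phase.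

Now the shifts of the barrier, in the same order of levels. According to the calculation, going from B3LYP-D3(BJ)/def2-SVP to B3LYP/def2-SVP//B3LYP-D3(BJ)/def2-SVP, in electronic energy in the gas phase, raises the barrier, counted from the minimum at the reactant end of the path, by 1.2 kcal/mol. Next, going from B3LYP-D3(BJ)/def2-SVP to M06-2X/def2-TZVP//B3LYP-D3(BJ)/def2-SVP, in electronic energy in the gas phase, raises the barrier, counted from the minimum at the reactant end of the path, by 8.0 kcal/mol. Finally, going from B3LYP-D3(BJ)/def2-SVP to ωB97M-V/def2-TZVP//B3LYP-D3(BJ)/def2-SVP, in electronic energy in the gas phase, raises the barrier, counted from the minimum at the reactant end of the path, by 6.1 kcal/mol.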